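In `C[C@H:2]1[CH:8]=[C:3](C(=O)C(F)(F)F)[O:1]1>>C/[CH:2]=[CH:8]/[C:3](C(=O)C(F)(F)F)=[O:1]`, the bond that has to break is O1-C2. The step drawn here, read from left to right, is a four-electron ring opening of a 2H-oxete. The reactant `C[C@H:2]1[CH:8]=[C:3](C(=O)C(F)(F)F)[O:1]1` has a four-membered ring made up of O1, C2, C8 and C3, with C3-C8 drawn as the double bond of the ring. O1 is the ring oxygen, bonded to both C2 and C3. C2 is the saturated ring carbon, a stereocentre bearing a methyl group and one hydrogen. C8 bears one hydrogen. C3 bears, outside the ring, a trifluoroacetyl group: its ketone carbon is bonded directly to C3 and carries a trifluoromethyl group. With O1-C2 gone, O1-C3 rises to a double bond, C3-C8 drops to a single bond, and C8-C2 rises to a double bond. The product `C/[CH:2]=[CH:8]/[C:3](C(=O)C(F)(F)F)=[O:1]` is an open chain. In it, O1 is a carbonyl oxygen on C3, beside the ketone of the trifluoroacetyl group, and the new double bond C8-C2 is drawn E, with C2 now an alkene carbon bearing its methyl group and one hydrogen. The two barriers told here count from the reactant at its lowest located minimum; in this class one molecule passes through the saddle point; all at B3LYP-D3(BJ)/def2-SVP, geometries and harmonic frequencies too, as an ideal gas at 298.15 K and 1 atm. Three terms lead from the electronic barrier to the free energy of activation: zero-point energy, thermal enthalpy, and minus the temperature times the entropy, each as a change. This step has an electronic barrier of 23.4 kcal/mol; in free energy it stands at 21.8 kcal/mol: a correction of -1.6 kcal/mol. 251 of this class's steps give a median correction of -1.9 kcal/mol; their middle four fifths span -2.6 kcal/mol to -1.0 kcal/mol; the step told here lies inside that range. The rule to carry over: electronic barrier less 1.9 kcal/mol gives the barrier in free energy, within 0.9 kcal/mol for at least four in five counted steps. Here: 21.5 kcal/mol with the median correction, 21.8 kcal/mol by the calculation: 0.3 kcal/mol apart, inside the margin.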